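`CC(C)c1cccc(C(C)C)c1NC(=O)[NH:8][c:9]1nc2ccc[cH:11][c:6]2[n:7]1-[c:1]1[cH:2]ccc[c:5]1[N:10](C)[CH3:3]`

Your question, how tall is the barrier about N7-C1, begins with the groups beside that bond in this urea: `CC(C)c1cccc(C(C)C)c1NC(=O)[NH:8][c:9]1nc2ccc[cH:11][c:6]2[n:7]1-[c:1]1[cH:2]ccc[c:5]1[N:10](C)[CH3:3]`.

Around N7-C1, C9 bears a nitrogen substituent, C6 belongs to a fused ring, C5 bears a nitrogen substituent and C2 bears a hydrogen. The bond N7-C1 is the single link from the benzimidazole nitrogen to the aryl ring. The motion is a rotation around the bond linking two aromatic rings, through the flat form. The nitrogen on C9 is N8 of the urea arm, which ends in a phenyl ring carrying isopropyl groups, and the nitrogen on C5 is N10 of the dimethylamino group, while H11 sits on the fused benzene ring beside C6. The energies and coordinates were computed with OrbMol v2, which is a neural network potential.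

The forecaster, given only the drawing, reasoned that each ring carried a bulky neighbour, and it pictured the start far from coplanar, with weak conjugation across the bond and any flatter shape crowding those groups. It supposed that the urea hydrogen on N8 reached the lone pair of N10 across the junction and tilted the rings a little away from perpendicular. For the flat form it picked the easier pairing, H2 passing the urea nitrogen and the dimethylamino group passing H11, and it took that second contact as the costly one. It reasoned that the methyl groups had to rotate N10 out of the aryl plane while N10 pyramidalised and both rings bent and splayed. It counted on the wide exterior angles of the five-membered ring, and on the urea turning aside from H2, to relieve part of the strain, and it settled on a moderate barrier rather than a locking one. It added the loss of the hydrogen bond from N8 to N10 to the steric cost, and from that sum it committed to a figure.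

Take the geometry of the calculation first. At the transition state C9 faces C2 and C6 faces C5. The torsion C9-N7-C1-C5 is -177° in the transition structure. At the start the twist about N7-C1 is about 55°, at the transition state 8°, at the end about 70°. On the twist at the start the forecaster offered 70°, which is about 15° too wide. Now look at the contacts. At the saddle point, where C9 meets C2, N8···H2 is down to 2.05 Å. Where C6 passes C5, H11···N10 closes to 2.12 Å at the transition state. At the start the angle C6-N7-C1 is 127°, at the saddle point 132°, at the end 125°. Watch the dimethylamino group as well. A turn about C5-N10 comes with the motion.

Turn now to the energy. Gas-phase electronic energy is meant, measured from the starting form. The answer to your question is a climb of 26.2 kcal/mol to the saddle point. The path started from a single initial conformer. For the barrier the guess stood at 17.0 kcal/mol, 9.2 kcal/mol too low. The potential approximates ωB97M-V in def2-TZVPD. The step ends 3.6 kcal/mol above its start. That leaves a barrier of 22.6 kcal/mol for the way back. Only this passage was computed, not the one that brings C9 past C5.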